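Bonds to make and break in `CC[C:5]#[N+:3][CH-:7][C:1](C)=[CH2:2]>>CC[C:5]1=[N:3][CH:7]=[C:1](C)[CH2:2]1`: the one to make is C5-C2, joining the two ends of the chain, and none has to break outright, while C5-N3 drops from a triple to a double bond, C1-C2 drops to a single bond and C7-C1 rises to a double bond.

Note for later, reading the reactant as drawn: it is an open chain running C5, N3, C7, C1, C2, with a formal plus charge on N3 and a formal minus charge on C7. C5 carries an ethyl group, C7 a single hydrogen, C1 a methyl group, and C2 is a terminal methylene.

The product is a neutral five-membered ring with one nitrogen in it. What is new there: both formal charges are gone, C5 now bears the ethyl group and C2 as its carbon neighbours, and C2 is a ring methylene lying between C5 and C1.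

This reaction's class has a card (a summary in numbers, counted over reactions of one class), which rests on 53 reactions of our own computing; each is, as drawn, a 1,5-electrocyclisation of a C-vinyl nitrile ylide; these reactions all start from a nitrile ylide with a prop-1-en-2-yl group on the carbanion carbon and a carbon group on the nitrile carbon, a C-vinyl nitrile ylide with methyl on the nitrile carbon and a group on the inner carbon of the vinyl group or a C-vinyl nitrile ylide with a para-substituted phenyl ring on the nitrile carbon. The setting: electronic energy, ωB97M-V/def2-TZVP//B3LYP-D3(BJ)/def2-SVP, the gas phase; a barrier is measured from the minimum at the reactant end of the path. The card's barriers have a median of 9.9 kcal/mol; eight of ten lie between 9.1 kcal/mol and 10.8 kcal/mol. For a member left out, the estimate by the others' median lies 0.6 kcal/mol from its calculated barrier on the mean; it comes within two kcal/mol for 100% of the members. Made without this reaction, the estimate is 9.9 kcal/mol. 10.2 kcal/mol is the barrier from this reaction's own calculation. Against the card's middle eight tenths this barrier lies inside the span. Estimate and calculation lie 0.3 kcal/mol apart, the estimate too low; on the mean the card errs by 0.6 kcal/mol, so this miss is the smaller. At the saddle point, the card has C5-C2 between 2.43 Å and 2.46 Å in eight of ten reactions and estimates 2.45 Å; calculated: 2.44 Å.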